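What the forecaster could see was the pair of drawn structures, the bonds that change, and the information that the six reacting atoms close into a boat at the transition state. No energy, no length and no bond order of the calculation lay before it. The reactant `c1coc(/[CH:1]=[CH:4]\[O:8][CH2:6][CH:9]=[CH2:7])c1` carries a furyl ring on C1. From C1 the chain runs through C4 and O8 to the methylene carbon C6, then through C9 to the terminal carbon C7. In the product `c1coc([C@@H:1]([CH2:7][CH:9]=[CH2:6])[CH:4]=[O:8])c1` the carbon-carbon bond C1-C7 forms, the ether bond O8-C6 breaks, C4-O8 rises to a double bond, and C1-C4 drops to a single bond. In the allyl part C6-C9 rises to a double bond, and C9-C7 drops to a single bond.

On the barrier, the forecaster reasoned that the furyl group on C1 stabilises the starting material through conjugation with the C1-C4 double bond. It reasoned further that the same group would help at the saddle point, where C1 was pictured as partly radical-like or allylic, and that the two effects should largely cancel. The boat arrangement was expected to cost extra through eclipsing along the developing bonds and through a flagpole-like interaction of the terminal groups, so the forecaster expected a barrier above that of a chair alternative. On the geometry, the forecaster thought that the breaking ether bond would be stretched by less than the forming carbon-carbon contact would still have to close. On the position, the forecaster argued that the release of energy would pull the saddle toward the reactant side, while the stabilisation of the reactant should hold it back, and its guess was a central transition state.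

The calculation locates a saddle point with a single imaginary frequency of 293i cm-1. Geometry comes before energy in this discussion. For the forming contact, the optimised structure has C1-C7 at 2.61 Å at the transition state, against C1-C7 at 1.56 Å at the product end of the path. The blind forecast of 2.25 Å for C1-C7 at the transition state was 0.36 Å too short. The ether bond starts with O8-C6 at 1.43 Å at the reactant end of the path and is found as O8-C6 at 2.13 Å at the transition state. As to this second distance, the forecast of 1.95 Å for O8-C6 was 0.18 Å too short.

The energy needs its convention: what follows is enthalpy at ωB97X-D/def2-SVP on geometries from B3LYP-D3(BJ)/def2-SVP in the gas phase wherever nothing else is named, with each barrier counted from the reactant at its lowest located minimum. The climb to the boat comes out as a barrier of 34.0 kcal/mol in enthalpy above the reactant at its lowest located minimum at ωB97X-D/def2-SVP//B3LYP-D3(BJ)/def2-SVP in the gas phase. On that figure, the blind forecast of 32.0 kcal/mol for the barrier in enthalpy above the reactant at its lowest located minimum at ωB97X-D/def2-SVP//B3LYP-D3(BJ)/def2-SVP in the gas phase was 2.0 kcal/mol too low, which counts as a hit. The step as a whole has a -15.4 kcal/mol reaction energy in enthalpy between the separate, relaxed molecules of the two sides at ωB97X-D/def2-SVP//B3LYP-D3(BJ)/def2-SVP in the gas phase.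

How far the two bonds have come is a matter of bond orders; by bond order is meant the Wiberg bond order in the IAO basis, by charge the IAO charge, at B3LYP-D3(BJ)/def2-SVP. In these terms C1-C7 stands at 23% of its change in bond order at the transition state, and O8-C6 stands at 69% of its change in bond order. For the pair, on average the two forming and breaking bonds stand at 46% of their change in bond order. Where this places the saddle point along the path is the remaining question: the blind forecast that the transition state would be central holds: the transition state is central.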